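`COC[C:6]([O:8][CH2:2][CH:9]=[CH2:7])=[S:5]`

A: C6 carries a methoxymethyl group, is drawn double to S5 and single to O8. O8 bears an allyl chain through C2, with C9 next and C7 at its far end, and C9-C7 is drawn double. The step as drawn: `COC[C:6]([O:8][CH2:2][CH:9]=[CH2:7])=[S:5]>>COC[C:6](=[O:8])[S:5][CH2:7][CH:9]=[CH2:2]`.

B: So what kind of step is this?

A: As drawn, from left to right, this step is a concerted [3,3] rearrangement of an O-allylic thiono compound to the S-allylic thiolo compound.

B: Which bonds change?

A: S5-C7 forms and O8-C2 breaks. C6-O8 rises to a double bond and S5-C6 drops to a single bond. C2-C9 rises to a double bond and C9-C7 drops to a single bond. At the transition state the reacting atoms form a ring of six atoms, in a chair.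

B: What would one expect from the structures alone?

A: The forecaster reasoned that a carbon-oxygen double bond outstripped a carbon-sulfur double bond by more than the single bonds differed. It expected the product to lie clearly below the reactant. The forecaster judged the carbon-oxygen bond to the allylic carbon to be weak. It reasoned that sulfur would form a soft bond and ease the geometry. It expected a barrier clearly under that of an all-carbon version of the same shift.

B: How high is the barrier, then?

A: The level is ωB97M-V/def2-TZVP//B3LYP-D3(BJ)/def2-SVP in the gas phase and the energies are given in electronic energy, unless something else is named; a barrier is counted from the reactant at its lowest located minimum. The climb comes out as a 33.3 kcal/mol barrier in electronic energy above the reactant at its lowest located minimum at ωB97M-V/def2-TZVP//B3LYP-D3(BJ)/def2-SVP in the gas phase. The blind forecast of 26.0 kcal/mol for the barrier in electronic energy above the reactant at its lowest located minimum at ωB97M-V/def2-TZVP//B3LYP-D3(BJ)/def2-SVP in the gas phase was 7.3 kcal/mol too low.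

B: Take it through the kinds of energy.

A: First comes a 31.7 kcal/mol barrier in electronic energy with zero-point energy above the reactant at its lowest located minimum at ωB97M-V/def2-TZVP//B3LYP-D3(BJ)/def2-SVP in the gas phase.

B: And what is the enthalpy of activation?

A: It is the heat content of the saddle point minus that of the reactant, with vibrational and thermal energy included. The calculation yields a 31.5 kcal/mol barrier in enthalpy above the reactant at its lowest located minimum at ωB97M-V/def2-TZVP//B3LYP-D3(BJ)/def2-SVP in the gas phase.

B: Free energy?

A: The harmonic treatment gives a 32.5 kcal/mol barrier in free energy (harmonic, 1 atm) above the reactant at its lowest located minimum at ωB97M-V/def2-TZVP//B3LYP-D3(BJ)/def2-SVP in the gas phase. Grimme's handling of the low modes gives a 32.2 kcal/mol barrier in free energy (low modes after Grimme, 1 atm) above the reactant at its lowest located minimum at ωB97M-V/def2-TZVP//B3LYP-D3(BJ)/def2-SVP in the gas phase.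

B: And the standard state?

A: The harmonic value becomes a 32.5 kcal/mol barrier in free energy (harmonic, 1 M) above the reactant at its lowest located minimum at ωB97M-V/def2-TZVP//B3LYP-D3(BJ)/def2-SVP in the gas phase. With the low modes treated after Grimme, the value becomes a 32.2 kcal/mol barrier in free energy (low modes after Grimme, 1 M) above the reactant at its lowest located minimum at ωB97M-V/def2-TZVP//B3LYP-D3(BJ)/def2-SVP in the gas phase.

B: From where else can the count start?

A: The path has a minimum of its own at the reactant end. Counted from there, the saddle point carries a 26.8 kcal/mol barrier in electronic energy above the minimum at the reactant end of the path at ωB97M-V/def2-TZVP//B3LYP-D3(BJ)/def2-SVP in the gas phase.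

B: Where does the step lead?

A: The calculation finds a reaction energy in electronic energy between the minima at the two ends of the path at ωB97M-V/def2-TZVP//B3LYP-D3(BJ)/def2-SVP in the gas phase that comes to -14.3 kcal/mol. The path has a reaction energy in electronic energy between the minima at the two ends of the path at B3LYP-D3(BJ)/def2-SVP in the gas phase that comes to -12.5 kcal/mol. The two sides have a reaction energy in electronic energy between the separate, relaxed molecules of the two sides at ωB97M-V/def2-TZVP//B3LYP-D3(BJ)/def2-SVP in the gas phase that comes to -13.4 kcal/mol. The blind forecast of -17.0 kcal/mol for the reaction energy in electronic energy between the separate, relaxed molecules of the two sides at ωB97M-V/def2-TZVP//B3LYP-D3(BJ)/def2-SVP in the gas phase was 3.6 kcal/mol too low.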